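`COC(=O)C[N:6]=[N+:5]=[N-:7].FC(F)[C:9]#[CH:4]`

Bonds to make: N6-C9 and N7-C4, both between the two molecules of `COC(=O)C[N:6]=[N+:5]=[N-:7].FC(F)[C:9]#[CH:4]>>COC(=O)C[n:6]1[n:5][n:7][cH:4][c:9]1C(F)F`. The step drawn here, read from left to right, is a 1,3-dipolar cycloaddition of an azide to an alkyne.

Left side, the azide `COC(=O)C[N:6]=[N+:5]=[N-:7]`: methyl azidoacetate, a methyl ester whose methylene carbon carries the azide chain. N6 is the nitrogen on that methylene, N5 the central nitrogen with the formal plus charge, N7 the terminal nitrogen with the formal minus charge. Also on the left, the terminal alkyne `[CH:4]#[C:9]C(F)F`: C4 carries the alkyne hydrogen, C9 carries a difluoromethyl group, and C9-C4 is the triple bond. Right side, one molecule, `COC(=O)C[n:6]1[n:5][n:7][cH:4][c:9]1C(F)F`, a triazole with a five-membered ring and no formal charges. Ring order: N6, N5, N7, C4, C9. Drawn with alternating bonds, the ring has C9-C4 as a double bond. N6-C9 joins the substituted nitrogen to the substituted carbon. The ester side chain and the difluoromethyl group end up on neighbouring ring atoms. N7-C4 joins the terminal nitrogen to the hydrogen-bearing carbon.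

One set of geometries, optimised at B3LYP-D3(BJ)/def2-SVP, serves both levels; electronic energies in the gas phase are used throughout; each reaction energy is taken between the separate, relaxed molecules of the two sides. At B3LYP/def2-SVP this step's reaction energy is -74.5 kcal/mol; at B3LYP-D3(BJ)/def2-SVP it is -80.7 kcal/mol: a shift of -6.2 kcal/mol. Among the 427 steps counted for this class, the shift has a median of -6.7 kcal/mol, eight of ten from -8.2 kcal/mol to -5.3 kcal/mol; among those counted, this step lies inside that span. Given a further step of the class, its reaction energy at B3LYP/def2-SVP less 6.7 kcal/mol stands for the one at B3LYP-D3(BJ)/def2-SVP, allowing 1.5 kcal/mol, that span's farthest reach from its median; it is the shift's spread that the margin measures: how near either level comes to the true value is another matter. Applied to this step, the rule turns -74.5 kcal/mol into -81.2 kcal/mol (less 6.7 kcal/mol), against -80.7 kcal/mol at B3LYP-D3(BJ)/def2-SVP, 0.5 kcal/mol away, inside the margin.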